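I read this the way I read any scheme, starting from what sits on the reacting atoms. The reaction as drawn is `[CH2:1]=[CH2:4].C=[N+:3](N(C)N)[O-:6]>>[O:6]1[CH2:1][CH2:4]1.C=[N:3]N(C)N`. In `[CH2:1]=[CH2:4]`, the two carbons C1 and C4 carry only hydrogens, and a double bond joins them. The partner `C=[N+:3]([O-:6])N(C)N` is busier. N3 bears a formal plus charge and O6 a formal minus charge. N3 also holds a methylene end through a double bond, and it holds a second nitrogen, which carries a methyl group and an amino group.

Comparing the two sides of the scheme tells me what has to happen. C4-O6 forms, C1-O6 forms, O6-N3 breaks, and C4-C1 drops to a single bond. All of this belongs to the same step. The product `C1CO1` is a three-membered ring of one oxygen and two carbons. What remains of the partner is `C=NN(C)N`, with its formal charges gone.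

The saddle point and the minima on both sides were optimised at B3LYP-D3(BJ)/def2-SVP, and each other level here is a single point on those geometries. How high is the barrier for this oxygen transfer, and how much does that number differ from level to level? Unless something else is named, an energy here is an electronic energy at B3LYP-D3(BJ)/def2-SVP in the gas phase, and a barrier is counted from the separated molecules.

What does the dispersion term do to the barrier at the geometry's own level? Here, at B3LYP-D3(BJ)/def2-SVP, in electronic energy, the D3(BJ) dispersion term lowers the barrier, counted from the separated molecules, by 2.6 kcal/mol. And what happens with another functional and another basis set on the same geometries? In electronic energy in the gas phase, the change from B3LYP-D3(BJ)/def2-SVP to ωB97M-V/def2-TZVP//B3LYP-D3(BJ)/def2-SVP raises the barrier, counted from the separated molecules, by 3.8 kcal/mol.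

Now for the barriers themselves. For the step that puts O6 on C1 and C4, the barrier in electronic energy above the separated molecules in the gas phase, always with the saddle point and the minima on both sides as optimised at B3LYP-D3(BJ)/def2-SVP, comes to 51.9 kcal/mol at B3LYP-D3(BJ)/def2-SVP, 54.5 kcal/mol at B3LYP/def2-SVP and 55.7 kcal/mol at ωB97M-V/def2-TZVP.

What about the energy between the two sides of the scheme? The calculation has a reaction energy in electronic energy between the separate, relaxed molecules of the two sides at B3LYP-D3(BJ)/def2-SVP in the gas phase that comes to -17.1 kcal/mol. Next comes a reaction energy in electronic energy between the separate, relaxed molecules of the two sides at B3LYP/def2-SVP//B3LYP-D3(BJ)/def2-SVP in the gas phase that comes to -18.0 kcal/mol. The third entry is a reaction energy in electronic energy between the separate, relaxed molecules of the two sides at ωB97M-V/def2-TZVP//B3LYP-D3(BJ)/def2-SVP in the gas phase that comes to -19.8 kcal/mol.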